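Student: How close can one get to the transition state of this fragmentation from the drawing alone, and how high is the barrier?

Let us begin with what the forecaster could see. It had the drawn structures, the list of bonds that change, the level and the medium. It saw no number from the calculation. The reactant is `CCO[C@@H](C)C=O`, with labels `C[C@H:4]([O:1][CH2:2][CH3:7])[CH:3]=O`. An ethoxy group and an aldehyde group stand on the same carbon, C4. The products are three molecules: `[CH2:7]=[CH2:2]`, `[CH2:3]=O` and `C[CH:4]=[O:1]`. Reading the labels, H7 leaves the methyl end of the ethyl group. That means C7-H7 breaks and C3-H7 forms. In the skeleton, C2-O1 breaks and C4-C3 breaks. What remains of the ethyl group is joined through C7-C2, which rises to a double bond. O1-C4 rises to a double bond as well. The reacting atoms H7, C7, C2, O1, C4 and C3 close a ring of six atoms at the transition state.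

Now the reasoning from the drawing. The forecaster reasoned that two bonds of the skeleton are given up while only weak pi bonds come in return. It expected the barrier to be raised further by the split into three fragments. The forecaster thought that the lone pair on O1 would help the ethyl carbon to leave, and that the methyl group on C4 would steady the growing carbonyl group. Both effects were expected to take something off the barrier. On the geometry, the forecaster pictured a ring in which all the changes run fairly evenly. It reasoned that C4-C3 is the intrinsically longer bond and should give way more readily, so that it would be stretched somewhat further than C2-O1. With both bonds stretched and the new pi bonds only partly made, the forecaster judged that the transition state should be central.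

Then the calculation, starting with the geometry. The oxygen end of the ethyl group comes up with a C2-O1 distance of 1.42 Å at the reactant end of the path and a C2-O1 distance of 1.95 Å at the transition state. On this bond, the forecast of 2.00 Å for C2-O1 was 0.05 Å too long, which counts as a hit. The link to the aldehyde carbon has a C4-C3 distance of 1.53 Å at the reactant end of the path and a C4-C3 distance of 2.11 Å at the transition state. The forecast of 2.15 Å for C4-C3 was 0.04 Å too long, which counts as a hit. For the hydrogen on its way across the ring, C3-H7 at the transition state, 1.31 Å, is shorter than C7-H7, 1.39 Å. The motion at the saddle point belongs to a single imaginary frequency of 1191i cm-1. Within that mode, C7-H7 makes up 57% of the stretching of the four forming and breaking bonds in the imaginary mode, and C3-H7 makes up 39% of the stretching of the four forming and breaking bonds in the imaginary mode. As to the course of the reaction, the path runs in one stage, and along the path C4-C3 and C2-O1 change together.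

How far have the bonds come at that point? A word on the measure: bond orders are Wiberg bond orders in the IAO basis and charges are IAO charges, at B3LYP-D3(BJ)/def2-SVP. The optimised saddle point carries a bond order of 1.40 for C7-C2 at the transition state and a bond order of 1.47 for O1-C4. Over the ring as a whole, the four forming and breaking bonds have made 59% of their change in bond order on average. Regarding the place of the saddle point, the blind forecast that the transition state would be central holds: the saddle point is central.

Your second question was about the energy, and that needs a convention: the level is ωB97M-V/def2-TZVP//B3LYP-D3(BJ)/def2-SVP in the gas phase and the energies are given in electronic energy, unless something else is named; a barrier is counted from the minimum at the reactant end of the path. The three fragments lie at a reaction energy of 31.1 kcal/mol in electronic energy between the minima at the two ends of the path at ωB97M-V/def2-TZVP//B3LYP-D3(BJ)/def2-SVP in the gas phase. The climb to the saddle point is a barrier in electronic energy above the minimum at the reactant end of the path at ωB97M-V/def2-TZVP//B3LYP-D3(BJ)/def2-SVP in the gas phase that comes to 90.4 kcal/mol. Here the blind forecast of 58.0 kcal/mol for the barrier in electronic energy above the minimum at the reactant end of the path at ωB97M-V/def2-TZVP//B3LYP-D3(BJ)/def2-SVP in the gas phase was 32.4 kcal/mol too low.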